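`[H]/N=[C:4](\C)[O:2]/[C:1](C)=[CH:8]/N`

Let us start with the bonds. C4-C8 forms and C4-O2 breaks. That is all that is made and unmade in this step, and you can read it directly off the labelled reaction, `[H]/N=[C:4](\C)[O:2]/[C:1](C)=[CH:8]/N>>[H]/N=[C:4](\C)[CH:8](N)[C:1](C)=[O:2]`.

What does that mean for the molecule? In the reactant `[H]/N=[C:4](\C)[O:2]/[C:1](C)=[CH:8]/N`, the imine carbon C4 hangs on O2, and O2 in turn sits on C1, which is drawn with a double bond to C8. C8 carries the amino group. In the product `[H]/N=[C:4](\C)[CH:8](N)[C:1](C)=[O:2]`, C4 has left the oxygen and is attached to C8. Along the way C1-O2 rises to a double bond, and C1-C8 drops to a single bond. So the group built around C4, with its methyl group and its imine nitrogen, migrates from oxygen to carbon, and a ketone is left where the oxygen bridge was.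

Which atoms take part at the saddle point? C4, O2, C1 and C8, and there these reacting atoms form a ring of four atoms.

Now you need an energy, and an energy always belongs to a level. The saddle point and the minima on both sides of it were optimised at B3LYP-D3(BJ)/def2-SVP, and every other level named below is a single point on those structures. Take this as the convention: unless something else is named, an energy here is an electronic energy at B3LYP-D3(BJ)/def2-SVP in the gas phase, and a barrier is counted from the minimum at the reactant end of the path.

How high is the barrier for this migration, and how does the number differ when you change the level? Look at all four values side by side: with the saddle point and the minima on both sides kept as optimised at B3LYP-D3(BJ)/def2-SVP, the barrier in electronic energy above the minimum at the reactant end of the path in the gas phase comes to 55.2 kcal/mol at B3LYP-D3(BJ)/def2-SVP, 55.7 kcal/mol at B3LYP/def2-SVP, 59.7 kcal/mol at M06-2X/def2-TZVP and 56.8 kcal/mol at ωB97M-V/def2-TZVP.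

And where does the path end in energy? At the geometry's own level you find a reaction energy in electronic energy between the minima at the two ends of the path at B3LYP-D3(BJ)/def2-SVP in the gas phase that comes to -14.3 kcal/mol. The next level yields a reaction energy in electronic energy between the minima at the two ends of the path at B3LYP/def2-SVP//B3LYP-D3(BJ)/def2-SVP in the gas phase that comes to -13.2 kcal/mol. Then comes a reaction energy in electronic energy between the minima at the two ends of the path at M06-2X/def2-TZVP//B3LYP-D3(BJ)/def2-SVP in the gas phase that comes to -13.4 kcal/mol. The fourth value is a reaction energy in electronic energy between the minima at the two ends of the path at ωB97M-V/def2-TZVP//B3LYP-D3(BJ)/def2-SVP in the gas phase that comes to -15.8 kcal/mol.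

Now back to the barrier, and to each shift against the geometry's own level, in the same order. Going from B3LYP-D3(BJ)/def2-SVP to B3LYP/def2-SVP//B3LYP-D3(BJ)/def2-SVP, in electronic energy in the gas phase, moves the barrier, counted from the minimum at the reactant end of the path, by 0.6 kcal/mol, which counts as about the same. Going from B3LYP-D3(BJ)/def2-SVP to M06-2X/def2-TZVP//B3LYP-D3(BJ)/def2-SVP, in electronic energy in the gas phase, raises the barrier, counted from the minimum at the reactant end of the path, by 4.5 kcal/mol. And for the remaining one, going from B3LYP-D3(BJ)/def2-SVP to ωB97M-V/def2-TZVP//B3LYP-D3(BJ)/def2-SVP, in electronic energy in the gas phase, raises the barrier, counted from the minimum at the reactant end of the path, by 1.6 kcal/mol.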